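`C[C@H:4]1[C:7](Oc2ccccc2)=[CH:5][CH2:2][S:8]1(=O)=O`

A: On the sulfone ring, C4 carries a methyl group and stands next to C7, which bears the phenoxy group, while C2 is a bare methylene. The step as drawn is `C[C@H:4]1[C:7](Oc2ccccc2)=[CH:5][CH2:2][S:8]1(=O)=O>>C/[CH:4]=[C:7](/Oc1ccccc1)[CH:5]=[CH2:2].O=[S:8]=O`.

A: As drawn, from left to right, this step is a cheletropic loss of sulfur dioxide from a 3-sulfolene to a diene.

B: Which bonds are at stake?

A: C4-S8 and C2-S8 break, and S8 leaves with both its oxygen atoms. C4-C7 and C5-C2 rise to double bonds, and C7-C5 drops to a single bond.

B: What would one expect from these structures alone?

A: The forecaster reasoned that the electrons would move in a closed loop. It expected one transition state with no intermediate.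

B: Would the two carbon-sulfur bonds go evenly?

A: The forecaster argued that the bond to the more substituted carbon would be the weaker one. It expected the methyl group and the carbon bearing the phenoxy group to ease any charge or radical character at C4. So C4-S8 should lengthen first, and C2-S8 should follow.

B: And the height and position of the transition state?

A: The forecaster reasoned that both carbon-sulfur bonds would have to be largely broken before the new pi bonds formed. It concluded that the step would need real thermal forcing. The transition state should sit roughly midway along the path.

B: Then to the path itself. On what basis are its energies and bonds given?

A: The level is B3LYP-D3(BJ)/def2-SVP in the gas phase and the energies are given in electronic energy, unless something else is named; a barrier is counted from the minimum at the reactant end of the path. Bond orders are Wiberg bond orders in the IAO basis.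

B: Take C4-S8 and C2-S8 on the way up.

A: In the calculation, at 27% of the stretch of the path in which the bonds change the electronic energy at B3LYP-D3(BJ)/def2-SVP in the gas phase is 14.9 kcal/mol above the minimum at the reactant end of the path, with C4-S8 at 1.97 Å (bond order 0.62), C2-S8 at 2.18 Å (0.52).

B: Where does the transition state lie?

A: The transition state lies at 49% of the stretch of the path in which the bonds change. The blind forecast that the transition state would be central holds: judged by how far the bond changes have come, the transition state is central.

B: How high is the barrier?

A: The calculation finds a barrier in electronic energy above the minimum at the reactant end of the path at B3LYP-D3(BJ)/def2-SVP in the gas phase that comes to 19.6 kcal/mol, and beside it stands a barrier in electronic energy above the minimum at the reactant end of the path at ωB97M-V/def2-TZVP//B3LYP-D3(BJ)/def2-SVP in the gas phase that comes to 36.1 kcal/mol. The blind forecast of 32.0 kcal/mol for the barrier in electronic energy above the minimum at the reactant end of the path at B3LYP-D3(BJ)/def2-SVP in the gas phase lies 12.4 kcal/mol over the calculated value.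

B: Do the two carbon-sulfur bonds change together or one after the other?

A: C2-S8 reaches half of its change at 40% of the stretch of the path in which the bonds change, and C4-S8 reaches half of its change at 55% of that stretch. As for the sequence, the blind forecast that C4-S8 would change before C2-S8 along the path does not hold: along the path C4-S8 lags behind C2-S8.

B: And the shape of the whole path?

A: The forecast that the path would run in one stage holds: the path has a single stage.

B: What about C4-S8 and C2-S8 beyond the transition state?

A: Then, at 74% of the stretch of the path in which the bonds change the electronic energy at B3LYP-D3(BJ)/def2-SVP in the gas phase is 15.3 kcal/mol above the minimum at the reactant end of the path, with C4-S8 at 2.40 Å (bond order 0.24), C2-S8 at 2.72 Å (0.10). At 74% of that stretch the path is not yet at its end: the energy there lies 13.1 kcal/mol above the minimum at the product end of the path. The calculation gives a reaction energy in electronic energy between the minima at the two ends of the path at B3LYP-D3(BJ)/def2-SVP in the gas phase that comes to 2.2 kcal/mol. On the same geometries the more reliable ωB97M-V/def2-TZVP gives this step a reaction energy of +17.5 kcal/mol.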